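At the reactant end of the path, before any bond has started to change, stands the anion `CC(C)[C:3](C)(C)[C:4]([N-:7][O:2][C:6](C)=O)=[O:5]`. Its formal negative charge sits on N7, which has two neighbours: the carbonyl carbon C4, doubly bonded to O5, and O2. O2 is joined in turn to C6, a carbonyl carbon that carries a methyl group. On its other side C4 is bonded to C3, a carbon with four carbon neighbours: C4, two methyl groups and an isopropyl group. In the reactant C3 and N7 share no bond; each is joined to C4. The step as drawn runs `CC(C)[C:3](C)(C)[C:4]([N-:7][O:2][C:6](C)=O)=[O:5]>>C[C:6](=O)[O-:2].CC(C)[C:3](C)(C)[N:7]=[C:4]=[O:5]`. The step drawn here, read from left to right, is a Lossen rearrangement of an O-acyl hydroxamate anion to an isocyanate and a carboxylate ion.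

Reading the two sides against each other, C3-N7 forms, and C3-C4 and N7-O2 break. C3 with its three groups therefore moves from C4 to N7. O2 goes off with C6 as the carboxylate ion `CC(=O)[O-]`, now carrying the negative charge. The remaining atoms make up the isocyanate `CC(C)[C:3](C)(C)[N:7]=[C:4]=[O:5]`, in which C4 stands between N7 and O5 and C4-N7 rises to a double bond. What stays open is how these changes are spread along the path and what energy they cost.

What follows is electronic energy at B3LYP-D3(BJ)/ma-def2-SVP (with p functions on hydrogen) in a conductor-like polarizable continuum model of water, with each barrier counted from the minimum at the reactant end of the path, wherever nothing else is named; the geometries were optimised in that medium too. By bond order is meant the Wiberg bond order in the IAO basis. The atoms to watch on the climb are C3, C4, N7 and O2. For these atoms, once 26% of the stretch of the path in which the bonds change lies behind, the electronic energy at B3LYP-D3(BJ)/ma-def2-SVP (with p functions on hydrogen) in a conductor-like polarizable continuum model of water has come to 21.5 kcal/mol above the minimum at the reactant end of the path; C3-N7 measures 2.28 Å (bond order 0.12), C3-C4 measures 1.70 Å (0.70), N7-O2 measures 1.97 Å (0.48).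

Where does the transition state lie? The transition state is reached at 36% of the stretch of the path in which the bonds change. How high does it stand? The calculation gives a barrier of 24.3 kcal/mol above the minimum at the reactant end of the path, in electronic energy at B3LYP-D3(BJ)/ma-def2-SVP (with p functions on hydrogen) in a conductor-like polarizable continuum model of water. The same transition state carries a barrier of 29.4 kcal/mol above the minimum at the reactant end of the path, in electronic energy at ωB97M-V/def2-TZVP//B3LYP-D3(BJ)/ma-def2-SVP (with p functions on hydrogen) in a conductor-like polarizable continuum model of water. How far have the forming and breaking bonds come there? At the transition state the three forming and breaking bonds stand, on average, at 46% of their change in bond order; under 40% counts as early and over 60% as late, so it is central; the per cent of the stretch measures something else, the place on the way.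

Do C3-N7 and N7-O2 change together or one after the other, and how does C3-N7 relate to C3-C4? Along the path N7-O2 changes before C3-N7, and along the path C3-N7 lags behind C3-C4. Along the path the bonds change in one stage.

The new bond C3-N7 is the one to look at next. Once 99% of the stretch of the path in which the bonds change lies behind, the electronic energy at B3LYP-D3(BJ)/ma-def2-SVP (with p functions on hydrogen) in a conductor-like polarizable continuum model of water has come to 20.4 kcal/mol below the minimum at the reactant end of the path; C3-N7 measures 1.54 Å (bond order 0.84), C3-C4 measures 2.21 Å (0.05), N7-O2 measures 2.82 Å (0.01). At 99% of that stretch the path is not yet at its end: the energy there lies 18.9 kcal/mol above the minimum at the product end of the path. The step has a reaction energy that comes to -39.3 kcal/mol between the minima at the two ends of the path, in electronic energy at B3LYP-D3(BJ)/ma-def2-SVP (with p functions on hydrogen) in a conductor-like polarizable continuum model of water.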